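Drawn as `C[C:9](=[CH2:2])[O:7][CH2:6]/[CH:8]=[CH:1]/Cl>>C[C:9]([CH2:2][C@H:1](Cl)[CH:8]=[CH2:6])=[O:7]`, the step carries a methyl group on C9 and a chlorine atom on C1, and the carbons C2, C6 and C8 bear hydrogen alone. The step drawn here, read from left to right, is a Claisen-type [3,3]-sigmatropic rearrangement of an allyl vinyl or allyl aryl ether, sulfide or amine.

What is the reactant? `[CH2:2]=[C:9](C)[O:7][CH2:6]/[CH:8]=[CH:1]/Cl` is an ether in which O7 holds two different carbon arms. One arm is an isopropenyl group: C9 is bonded to O7 and to the methyl group, and a double bond joins it to the methylene end C2. The other arm starts at the methylene carbon C6, continues to C8 and ends in the C8-C1 double bond, with C6 and the chlorine atom trans across that bond.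

Which bonds change? C2-C1 forms, and this new carbon-carbon bond joins the two arms at their outer ends. O7-C6 breaks, which parts the allyl arm from the oxygen. C9-O7 rises to a double bond, and C6-C8 rises to a double bond. C2-C9 drops to a single bond, and C8-C1 drops to a single bond. Neither the chlorine atom nor the methyl group takes part in a bond that changes. At the saddle point, the six reacting atoms C2, C9, O7, C6, C8 and C1 form a ring with a chair shape.

What is new in the product? `[CH2:6]=[CH:8][C@@H:1](Cl)[CH2:2][C:9](C)=[O:7]` is a methyl ketone with its carbonyl group at C9, and the ether link is gone. C1 now bears chlorine, hydrogen, the methylene carbon C2 and a vinyl group ending in the methylene carbon C6: four different groups, so C1 is a stereocentre, drawn as one enantiomer.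

Both barriers are electronic energies in the gas phase, counted from the reactant at its lowest located minimum, on geometries from B3LYP-D3(BJ)/def2-SVP. -1.3 kcal/mol: by so much this step's barrier moves from B3LYP-D3(BJ)/def2-SVP, 28.5 kcal/mol, to B3LYP-D3(BJ)/def2-TZVP, 27.2 kcal/mol. For that change the class's median is -1.3 kcal/mol over 2,091 steps computed alike; eight of ten lie between -2.2 kcal/mol and -0.1 kcal/mol; this step lies inside that span. Add the class's median to a barrier at B3LYP-D3(BJ)/def2-SVP: in eight of ten or more of these steps the sum lay within 1.2 kcal/mol of the barrier at B3LYP-D3(BJ)/def2-TZVP; on a next step of the class allow for as much. For this step the sum is 27.2 kcal/mol and the barrier at B3LYP-D3(BJ)/def2-TZVP 27.2 kcal/mol: 0.0 kcal/mol apart, within the allowance.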